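Let us start with what stands on the board: the azomethine ylide `CC(C)/[CH:3]=[N+:4](/C)[CH2-:1]` and the alkyne `C[C:2]#[CH:5]`. In the ylide, C3 carries an isopropyl group and is joined to N4, which carries a methyl group and the formal positive charge. C1 is a bare methylene end with the formal negative charge. In the alkyne, C2 carries a methyl group, and C5 is the terminal carbon with its hydrogen.

Each end of the ylide can meet either end of the alkyne, and that is our fork. One way of drawing the change is `CC(C)/[CH:3]=[N+:4](/C)[CH2-:1].C[C:2]#[CH:5]>>CC(C)[C@H:3]1[N:4](C)[CH2:1][C:2](C)=[CH:5]1`. On the substituted carbon at unsubstituted carbon path, C3-C5 forms and C1-C2 forms, and we arrive at `C[C:2]1=[CH:5][C@@H:3](C(C)C)[N:4](C)[CH2:1]1`. On the substituted carbon at substituted carbon path, C3-C2 forms and C1-C5 forms, and we arrive at `C[C:2]1=[CH:5][CH2:1][N:4](C)[C@H:3]1C(C)C`. Each path forms two bonds, C3-N4 drops to a single bond, C2-C5 drops to a double bond, and the ring in each drawn product has five atoms.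

Now, what would we look for before any calculation? The forecaster reasoned that the highest occupied orbital of the ylide would meet the lowest empty orbital of the alkyne. The forecaster expected that this pairing would slightly favour C1-C5, and it thought that plain alkyl groups would polarise the orbitals only weakly. The forecaster argued that the substituted carbon at substituted carbon path would bring the isopropyl group and the methyl group into contact across a forming bond. The forecaster reasoned that the other pairing would set the isopropyl group beside the terminal hydrogen end and the methylene end beside the methyl-bearing carbon. The forecaster judged that relief from that contact would outweigh the orbital preference. The forecaster expected that the substituted carbon at unsubstituted carbon path would have the lower barrier, and it guessed a value for the gap.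

What follows is electronic energy at ωB97M-V/def2-TZVP on geometries from B3LYP-D3(BJ)/def2-SVP in the gas phase, with each barrier counted from the separated molecules, wherever nothing else is named. The blind forecast that the substituted carbon at unsubstituted carbon path would have the lower barrier holds: the barrier in electronic energy above the separated molecules at ωB97M-V/def2-TZVP//B3LYP-D3(BJ)/def2-SVP in the gas phase on the substituted carbon at unsubstituted carbon path, 2.3 kcal/mol, is lower than that on the substituted carbon at substituted carbon path, 3.7 kcal/mol. On the size of the gap, the blind forecast of 1.5 kcal/mol for the gap by which the substituted carbon at unsubstituted carbon path would lie below the other, both barriers taken in electronic energy above the separated molecules at ωB97M-V/def2-TZVP//B3LYP-D3(BJ)/def2-SVP in the gas phase, came out 0.1 kcal/mol too large, which counts as a hit.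

We now walk each path to its saddle point, where the reacting atoms form a ring of five atoms on both. The bond orders are of Wiberg's kind, in the IAO basis, at B3LYP-D3(BJ)/def2-SVP. We take the path to `C[C:2]1=[CH:5][C@@H:3](C(C)C)[N:4](C)[CH2:1]1` and find lengths of 2.49 Å for C3-C5 and 2.50 Å for C1-C2 at the transition state of the substituted carbon at unsubstituted carbon path. C3-C5 and C1-C2 are about equally far along at the transition state of the substituted carbon at unsubstituted carbon path. On the path to `C[C:2]1=[CH:5][CH2:1][N:4](C)[C@H:3]1C(C)C`, C1-C5 at the transition state of the substituted carbon at substituted carbon path, 2.44 Å, is shorter than C3-C2, 2.56 Å. By bond order, C1-C5 and C3-C2 are about equally far along at the transition state of the substituted carbon at substituted carbon path.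

Now we set the two barriers side by side: the barrier in electronic energy above the separated molecules at ωB97M-V/def2-TZVP//B3LYP-D3(BJ)/def2-SVP in the gas phase of the substituted carbon at substituted carbon path lies 1.4 kcal/mol above that of the substituted carbon at unsubstituted carbon path. The substituted carbon at unsubstituted carbon path is favoured over the substituted carbon at substituted carbon path, of the paths computed.

What do the two saddle points look like next to each other? How far have the forming bonds come? The mean share of their change in bond order that the two forming bonds have made at the transition state of the substituted carbon at unsubstituted carbon path, 20%, and that at the transition state of the substituted carbon at substituted carbon path, 20%, are about the same, and the transition state is early in both paths. How evenly do the two bonds of each pair form? The synchronicity at the transition state of the substituted carbon at substituted carbon path, 0.94, is smaller than that at the transition state of the substituted carbon at unsubstituted carbon path, 1.00. We turn to the products: the reaction energy in electronic energy between the separate, relaxed molecules of the two sides at ωB97M-V/def2-TZVP//B3LYP-D3(BJ)/def2-SVP in the gas phase on the substituted carbon at unsubstituted carbon path, -86.2 kcal/mol, and that on the substituted carbon at substituted carbon path, -85.8 kcal/mol, are about the same.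

We can also read the same two saddle points at the level of the geometries. There the calculation has a -0.2 kcal/mol barrier in electronic energy above the separated molecules at B3LYP-D3(BJ)/def2-SVP in the gas phase on the substituted carbon at unsubstituted carbon path. Beside it stands a 0.8 kcal/mol barrier in electronic energy above the separated molecules at B3LYP-D3(BJ)/def2-SVP in the gas phase on the substituted carbon at substituted carbon path.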